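`[H]/[N:7]=[C:1]1/CCC(C)/[C:2](=[N:8]/[H])[O:3]1`

Let us draw the ring of six atoms in which everything happens: H8, N8, C2, O3, C1, N7, and back to H8. Here is the whole reaction with its labels: `[H]/[N:7]=[C:1]1/CCC(C)/[C:2](=[N:8]/[H])[O:3]1>>CC(CC[C:1]([NH2:7])=[O:3])[C:2]#[N:8]`.

In the reactant `[H]/[N:7]=[C:1]1/CCC(C)/[C:2](=[N:8]/[H])[O:3]1` the ring oxygen O3 joins two carbons, C1 and C2, and each of them carries an imine nitrogen outside the drawn ring. H8 sits on N8. In the product `CC(C#N)CCC(N)=O` the heterocycle is open, with an amide group at one end of the chain and a cyano group at the other.

We can read the bond changes straight off the two drawings. N8-H8 breaks. N7-H8 forms. C2-O3 breaks, and that is what opens the heterocycle. C2-N8 goes from a double bond to the triple bond of the cyano group, C1-O3 rises to a double bond, and C1-N7 drops to a single bond.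

So we write our questions on the board. Where on the path does the transition state lie? Does the ring oxygen let go of C2 while the hydrogen is still on N8, or do all three bonds move as one? And how high is the climb?

Two conventions, then we walk. For the words we use, by bond order is meant the Wiberg bond order in the IAO basis, by charge the IAO charge. For the energies, the level is B3LYP-D3(BJ)/def2-SVP in the gas phase and the energies are given in electronic energy, unless something else is named; a barrier is counted from the minimum at the reactant end of the path.

We stop at a point near the reactant end and look at three things: the distance from H8 to N7, the grip of N8 on H8, and the carbon-oxygen bond of the ring. The calculation finds that 24% into the stretch of the path in which the bonds change, the electronic energy at B3LYP-D3(BJ)/def2-SVP in the gas phase stands at 41.1 kcal/mol above the minimum at the reactant end of the path; N7-H8 is 2.24 Å long (bond order 0.02), N8-H8 is 1.03 Å long (0.86), C2-O3 is 1.70 Å long (0.65).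

Next we go to the top of the profile and look at the same three bonds again, in the same sequence. As to where that is, the transition state comes at 61% of the stretch of the path in which the bonds change. At that place, 61% into the stretch of the path in which the bonds change, the electronic energy at B3LYP-D3(BJ)/def2-SVP in the gas phase stands at 54.8 kcal/mol above the minimum at the reactant end of the path; N7-H8 is 1.72 Å long (bond order 0.17), N8-H8 is 1.12 Å long (0.68), C2-O3 is 2.09 Å long (0.27).

Now the question of sequence, starting with the ring bond and the hydrogen's arrival on N7. In the computed path, along the path C2-O3 changes before N7-H8. Against the bond the hydrogen leaves, along the path C2-O3 changes before N8-H8.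

Then the height. For the path we have just walked we get a 54.8 kcal/mol barrier in electronic energy above the minimum at the reactant end of the path at B3LYP-D3(BJ)/def2-SVP in the gas phase. A single-point energy on the same geometries yields a 54.5 kcal/mol barrier in electronic energy above the minimum at the reactant end of the path at ωB97M-V/def2-TZVP//B3LYP-D3(BJ)/def2-SVP in the gas phase.

That leaves the two bonds to the hydrogen itself, the one it gives up and the one it makes. Here along the path N8-H8 and N7-H8 change together.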